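`COC(=O)[c:9]1[cH:8][cH:4]o[cH:5]1.C[N:3]=[O:6]`

Two bonds have to be made, C5-N3 and C4-O6, and none has to be broken outright in `COC(=O)[c:9]1[cH:8][cH:4]o[cH:5]1.C[N:3]=[O:6]>>COC(=O)[C:9]1=[CH:8][C@@H:4]2O[C@H:5]1[N:3](C)[O:6]2`. The step drawn here, read from left to right, is a hetero-Diels-Alder reaction of a diene with a heterodienophile. The left side holds two molecules. One is a furan that carries a methyl ester group on C9; its five-membered ring consists of C9, C8, C4, C5 and the ring oxygen, and C4 and C5 are the two carbons bonded to that oxygen. The other is nitrosomethane, with a methyl group on N3 and a double bond between N3 and O6. In the furan as drawn, C5-C9 and C8-C4 are the double bonds, and C9-C8 is the single bond that links them. The right side holds one molecule. In it, C5-C9 drops to a single bond, C8-C4 drops to a single bond, and C9-C8 rises to a double bond. N3-O6 drops to a single bond as well. The new six-membered ring runs through C5, C9, C8, C4, O6 and N3, and the furan oxygen bridges C4 and C5. The ester-bearing C9 is the direct ring neighbour of C5, the carbon that takes the methyl-bearing nitrogen, whereas C4, the carbon that takes O6, is reached from C9 through C8. C4 and C5 are both drawn as stereocentres in the product. Energies, geometries and harmonic frequencies alike come from B3LYP-D3(BJ)/def2-SVP, gas phase; a reaction energy here is the product side's energy less the reactant side's, taken between the separate, relaxed molecules of the two sides; throughout this class two molecules become one. This step's reaction energy: -3.3 kcal/mol in electronic energy, 0.8 kcal/mol with zero-point energy; the correction is +4.1 kcal/mol. Every vibration keeps some energy even at absolute zero, its zero-point energy; where two molecules join, part of their translation and rotation turns into new vibrations, which add to the product side's zero-point energy. Over 22,029 computed steps of every class in which two molecules become one (up to 28 non-hydrogen atoms), the correction has a median of +4.5 kcal/mol, and four in five lie between +3.4 kcal/mol and +5.6 kcal/mol; where no class is known, add 4.5 kcal/mol to the electronic reaction energy and keep a margin of 1.1 kcal/mol. That count is mostly of cycloadditions, though, and a whole class of any kind can lie outside its margin. +5.0 kcal/mol is the median correction of 648 counted steps of this one class; four in five of them lie from +3.4 kcal/mol to +5.7 kcal/mol; the step told here stands inside that range. To estimate the reaction energy with zero-point energy of a further step of this class, add 5.0 kcal/mol to its electronic reaction energy and allow 1.6 kcal/mol (how far that range reaches from its median); such a margin covers the correction alone and says nothing of how accurate either reaction energy is. Here the rule by the count of molecules yields 1.2 kcal/mol and the calculation 0.8 kcal/mol: a gap of 0.4 kcal/mol, inside that rule's margin of 1.1 kcal/mol. By the class's median, -3.3 kcal/mol plus 5.0 kcal/mol, the estimate for this step is 1.7 kcal/mol: a gap of 0.9 kcal/mol to the computed 0.8 kcal/mol, inside the class's margin of 1.6 kcal/mol; of the two the rule by the count of molecules lands nearer. On the same geometries ωB97M-V/def2-TZVP gives this step an electronic reaction energy of -6.3 kcal/mol. With zero-point energy that makes -2.2 kcal/mol, so the sign there depends on the level.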